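`C[Si](C)(C)O[C@H:7]1[CH:8]=[CH:6][O:1]1`

Which bonds are broken and made among O1, C6, C7 and C8 in `C[Si](C)(C)O[C@H:7]1[CH:8]=[CH:6][O:1]1>>C[Si](C)(C)O/[CH:7]=[CH:8]/[CH:6]=[O:1]`? As drawn, from left to right, this step is a four-electron ring opening of a 2H-oxete. The one bond that breaks is O1-C7, the ring bond between the oxygen and the saturated carbon. No bond forms between atoms that are unbonded on the reactant side. O1-C6 rises to a double bond, C8-C7 rises to a double bond, and C6-C8 drops to a single bond. The reactant is a four-membered ring of one oxygen and three carbons, carrying a trimethylsilyloxy group. Of the reacting atoms, C7 bears that group and one hydrogen and is a stereocentre as drawn, while C6 and C8 each bear one hydrogen. The product is an open chain: C6 and O1 make up an aldehyde group, and C7 and C8 make up a carbon-carbon double bond, drawn with the trimethylsilyloxy group on C7 trans to the aldehyde group on C8. On the product side C7 is no stereocentre. Each reaction energy is the difference between the reactant and the product, each at its lowest located minimum: what the product side has, less what the reactant side has; in this class one molecule becomes another; the level is B3LYP-D3(BJ)/def2-SVP in the gas phase, for geometries and harmonic frequencies too. For this step the calculation gives a reaction energy of -29.8 kcal/mol in electronic energy and of -30.3 kcal/mol with zero-point energy: its correction is -0.5 kcal/mol. Every vibration keeps some energy even at absolute zero, its zero-point energy; the number of molecules stays the same, so no free motion is traded for vibration: the correction comes from vibrations that have grown stiffer or softer. Across all classes, over 14,077 computed steps in which one molecule becomes another (none larger than 26 non-hydrogen atoms), the correction has a median of 0.0 kcal/mol, and four in five lie between -0.9 kcal/mol and +1.8 kcal/mol; where no class is known, nothing is added to the electronic reaction energy; keep a margin of 1.8 kcal/mol. Among 319 counted steps of this class the median correction is -0.5 kcal/mol; -0.9 kcal/mol to -0.2 kcal/mol holds four in five; the step told here stands inside that range. The reaction energy with zero-point energy of a further step of this class is estimated by its electronic reaction energy less 0.5 kcal/mol, the margin being 0.4 kcal/mol, as far as that range reaches from the median; the two margins come from how far the corrections scatter; the error of the level itself is in neither. Worked on this step, the rule by the count of molecules keeps -29.8 kcal/mol; computed: -30.3 kcal/mol; 0.5 kcal/mol apart, inside the count's margin of 1.8 kcal/mol. With the class's median, -29.8 kcal/mol less 0.5 kcal/mol, the estimate for this step, -30.3 kcal/mol, meets the computed value to the tenth; of the two the class's rule lands nearer.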